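`C1COC([C:8]#[C:6][CH2:7][B:5]2OCCO2)O1.[CH2:9]=[O:2]`

Three bonds have to be made or broken here: C8-C9, B5-O2 and C7-B5. Find them in the step as drawn: `C1COC([C:8]#[C:6][CH2:7][B:5]2OCCO2)O1.[CH2:9]=[O:2]>>C1COC([C:8](=[C:6]=[CH2:7])[CH2:9][O:2][B:5]2OCCO2)O1`. As drawn, from left to right, this step is a propargylboration of an aldehyde, in which the far end of the triple bond takes the carbonyl carbon over a ring of six.

What do you have on the left? The first molecule, `[C:6](#[C:8]C1OCCO1)[CH2:7][B:5]1OCCO1`, is an alkyne with its triple bond between C8 and C6. C7 is a methylene group that links C6 to B5, and B5 is the boron atom of a five-membered ring closed by two oxygens and a two-carbon bridge. C8 carries another five-membered ring, a cyclic acetal, attached through the carbon that stands between its two oxygens. The partner, `[CH2:9]=[O:2]`, is formaldehyde, with C9 as its carbonyl carbon and O2 as its carbonyl oxygen.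

And what do you have on the right? Just one molecule, `[CH2:7]=[C:6]=[C:8]([CH2:9][O:2][B:5]1OCCO1)C1OCCO1`: an allene with C6 at its centre and a borate ester on its side chain. Which bonds are new? C8-C9 forms, and the old carbonyl carbon becomes a methylene group on C8. B5-O2 forms as well, and O2 becomes the link between C9 and boron. What is lost? C7-B5 breaks, and C7 ends up as the terminal methylene group of the allene. Three more bonds change in the drawing: C6-C7 rises to a double bond, C8-C6 drops to a double bond, and O2-C9 drops to a single bond.

Both reaction energies are differences between the separate, relaxed molecules of the two sides, product side less reactant side; the class is one in which two molecules become one; the level is B3LYP-D3(BJ)/def2-SVP in the gas phase, for geometries and harmonic frequencies too. This step has an electronic reaction energy of -52.0 kcal/mol; with zero-point energy it stands at -47.7 kcal/mol: a correction of +4.3 kcal/mol. Every vibration keeps some energy even at absolute zero, its zero-point energy, and the correction is the change of that energy; one molecule made from two has more vibrations than the two had together. Leaving the class aside and counting all 30,156 computed steps in which two molecules become one, none larger than 28 non-hydrogen atoms, the correction has a median of +4.5 kcal/mol, and four in five lie between +3.4 kcal/mol and +5.6 kcal/mol; a step of an unknown class can go by the rule by the count of molecules: add 4.5 kcal/mol to its electronic reaction energy, with a margin of 1.1 kcal/mol. That margin comes from the classes counted, most of them cycloadditions, and holds less often outside them. Taken by itself, this class has 48 counted steps with a median correction of +3.8 kcal/mol, and +3.1 kcal/mol to +4.3 kcal/mol holds four in five; this step's own correction lies at the upper end of that range. With the class known, add 3.8 kcal/mol to a further step's electronic reaction energy to get the one with zero-point energy, with a margin of 0.7 kcal/mol, that range's farthest reach from its median, which covers at least four in five of the counted steps; a margin here is on the correction alone, not on the reaction energy's own accuracy. For this step the estimate by the count of molecules is -47.5 kcal/mol, the computed value -47.7 kcal/mol: 0.2 kcal/mol away, inside the count's margin of 1.1 kcal/mol. The class's rule yields -52.0 kcal/mol plus 3.8 kcal/mol, that is -48.2 kcal/mol, and leaves 0.5 kcal/mol to the computed -47.7 kcal/mol: inside the class's margin of 0.7 kcal/mol; the nearer estimate is the one by the count of molecules.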